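`CC[C@@:7]1(c2cc(F)cc(F)c2)[CH2:9][C:6](=O)[O:1]1>>CC[C:7](c1cc(F)cc(F)c1)=[CH2:9].O=[C:6]=[O:1]`

`CC[C@@:7]1(C2CCCC2)[CH2:9][C:6](=O)[O:1]1>>CC[C:7](C1CCCC1)=[CH2:9].O=[C:6]=[O:1]`

The two reactions shown share their class: either one, taken from left to right as drawn, is a loss of carbon dioxide from a beta-lactone ([2+2] cycloreversion to an alkene).

Same in the 3,5-difluorophenyl member and the cyclopentyl member: one molecule on the left-hand side, a four-membered lactone ring, and two molecules on the right-hand side, an alkene and carbon dioxide. Going round the ring: C7, C9, C6, O1, then back to C7. C6 is the carbonyl carbon, C9 is a methylene, and C7 carries an ethyl group plus the group that varies. Two bonds break, the same two in both members: C9-C6 and C7-O1. Nothing joins atoms that were unconnected on the left. The new bonds on the right are extra bonds between neighbours: C9-C7, single in the ring, is a double bond in the alkene, and O1-C6, single in the ring, is a double bond in carbon dioxide. Carbon dioxide is C6 with O1 and the carbonyl oxygen, identical for both members. The alkene holds C7 and C9.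

The one change: a 3,5-difluorophenyl group on C7 in the 3,5-difluorophenyl member, a cyclopentyl group on C7 in the cyclopentyl member, attached through a ring carbon in each case. So the group sits directly on an atom whose bonds change. On the left-hand side that atom is the lactone ring carbon bonded to O1 and C9; on the right-hand side it is the alkene carbon double-bonded to C9.

Structures are not part of the comparison: reactants and products are those of B3LYP-D3(BJ)/def2-SVP, and so are the harmonic frequencies; one definition serves both members: right-hand side less left-hand side, taken between the separate, relaxed molecules of the two sides; reaction energies are ranked with their signs, the more negative being the lower, and not ranked at 1.0 kcal/mol or less apart; neither the level nor the medium changes: each number is a reaction energy at B3LYP-D3(BJ)/def2-SVP in the gas phase; the conditions behind a free energy are an ideal gas at 1 atm for each molecule, and 298.15 K; two product molecules have more free motion than the one reactant had, and only the free energy counts that gain of entropy.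

The 3,5-difluorophenyl member has a reaction energy of -7.7 kcal/mol in electronic energy, the cyclopentyl member one of -4.5 kcal/mol: a difference of 3.2 kcal/mol, and the 3,5-difluorophenyl member lies lower.

For the reaction energy in free energy the calculation returns -21.0 kcal/mol for the 3,5-difluorophenyl member and -18.6 kcal/mol for the cyclopentyl member; the two differ by 2.4 kcal/mol, with the 3,5-difluorophenyl member the lower.

The cyclopentyl member's reaction energy less the 3,5-difluorophenyl member's equals the energy of an exchange on paper, in which the cyclopentyl member's reaction runs forwards and the 3,5-difluorophenyl member's backwards.

The 3,5-difluorophenyl member's reaction energy shifts by -13.3 kcal/mol between electronic energy and free energy; the cyclopentyl member's shifts by -14.1 kcal/mol; the difference reads +3.2 kcal/mol in electronic energy and +2.4 kcal/mol in free energy and so changes by 0.8 kcal/mol.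

For 196 pairs from 106 reactions of the class, a reaction energy shifts by 13.7 kcal/mol in the median, a difference by 0.4 kcal/mol (sizes only); eight in ten differences change by 0.7 kcal/mol at most; for the 140 pairs that can be ranked in electronic energy, the ranking in free energy is the same in 133, reversed in none and too close to call in 7; that count includes this pair.

On a further pair from this class, no correction is applied: the difference in electronic energy is taken over in free energy, and eight times out of ten that misses by 0.7 kcal/mol or less; in 133 of the 140 ranked pairs the lower member stays the same; one reaction energy alone shifts by 13.7 kcal/mol in the median, at least double the 0.4 kcal/mol of a difference; the counts compare one setting with the other and give no verdict on the harmonic treatment.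

For this pair the rule is off by 0.8 kcal/mol, a miss outside the 0.7 kcal/mol that covers eight pairs in ten; the 3,5-difluorophenyl member stays the lower member, in electronic energy and in free energy.

How often such an estimate holds was counted on some computed cases of the class; for further cases it may hold less often.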